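`N#C[C:5]#[N+:6][O-:4].COC(=O)C1=CC(=O)[CH:9]=[CH:7]C1=O`

We start at the board with the ring of five atoms in which the bonds change: C5, N6, O4, C7 and C9. The step as drawn is `N#C[C:5]#[N+:6][O-:4].COC(=O)C1=CC(=O)[CH:9]=[CH:7]C1=O>>COC(=O)C1=CC(=O)[C@@H:9]2[C:5](C#N)=[N:6][O:4][C@@H:7]2C1=O`. As drawn, from left to right, this step is a 1,3-dipolar cycloaddition of a nitrile oxide to an alkene.

Let us read the left side slowly. C5 carries the cyano group and is joined to N6 by a triple bond. N6 bears the formal positive charge, and O4, bonded to N6, bears the formal negative one. The other molecule is a six-membered ring with two ketone groups and a methyl ester group. Its C9-C7 double bond lies between the two ketone carbons, and C9 and C7 each carry one hydrogen.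

Now the right side. The drawing pairs the ends for us: C5 goes to C9, and O4 goes to C7. Two bonds form, C5-C9 and O4-C7, and the new ring of five atoms shares C9-C7 with the six-membered ring. C9-C7 drops to a single bond. C5-N6 is drawn triple on the left and double on the right, and C5 keeps its cyano group. N6-O4 is drawn single on both sides.

We want numbers on this path, so we fix our terms. Here the level is B3LYP-D3(BJ)/def2-SVP in the gas phase, energies are told in electronic energy and a barrier is measured from the complex of the two partners, save where something else is named. The bond orders are of Wiberg's kind, in the IAO basis.

We look at C5-C9 and O4-C7. 1% into the stretch of the path in which the bonds change, the electronic energy at B3LYP-D3(BJ)/def2-SVP in the gas phase stands at 7.5 kcal/mol above the complex of the two partners; C5-C9 is 2.58 Å long (bond order 0.05), O4-C7 is 2.58 Å long (0.05).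

Where does the transition state lie? The transition state is reached at 33% of the stretch of the path in which the bonds change.

How high does it stand? The climb comes out as a barrier that comes to 14.1 kcal/mol above the complex of the two partners, in electronic energy at B3LYP-D3(BJ)/def2-SVP in the gas phase. Beside it we write a barrier that comes to 15.8 kcal/mol above the complex of the two partners, in electronic energy at ωB97M-V/def2-TZVP//B3LYP-D3(BJ)/def2-SVP in the gas phase.

How far have the two forming bonds come at that transition state? Early or late is judged here by the bond orders: on average the two forming bonds have come 28% of their way at the transition state (early under 40%, late over 60%), which makes it early; the place on the way, in per cent of the stretch, is a second measure. Along the path the bonds change in one stage.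

We turn once again to C5-C9 and O4-C7. 48% into the stretch of the path in which the bonds change, the electronic energy at B3LYP-D3(BJ)/def2-SVP in the gas phase stands at 11.6 kcal/mol above the complex of the two partners; C5-C9 is 2.00 Å long (bond order 0.51), O4-C7 is 2.18 Å long (0.36). From the point at 48% of that stretch the energy has 37.8 kcal/mol yet to fall to the minimum at the product end of the path. The step comes with a reaction energy that comes to -26.2 kcal/mol between the minima at the two ends of the path, in electronic energy at B3LYP-D3(BJ)/def2-SVP in the gas phase. B3LYP-D3(BJ)/def2-SVP puts this step's reaction energy too high: on the same geometries ωB97M-V/def2-TZVP gives -38.6 kcal/mol.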